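Question: for the step `Cl[C:9]([CH:8]=[CH2:4])=[CH2:7].CC(C)C(=O)[CH:6]=[CH2:5]>>CC(C)C(=O)[C@H:6]1[CH2:4][CH:8]=[C:9](Cl)[CH2:7][CH2:5]1`, what barrier and what reaction energy does each level of theory give on the same optimised structures?

The ring in which the bonds change holds six reacting atoms at the saddle point: C4, C8, C9, C7, C5 and C6. The drawing shows where they come from. The chain C4, C8, C9, C7 belongs to the molecule with chlorine on C9, and the pair C6, C5 belongs to the molecule with the carbonyl group on C6. C4-C6 and C7-C5 are the two new bonds. C8-C9 rises to a double bond, C4-C8 drops to a single bond, C9-C7 drops to a single bond, and C6-C5 drops to a single bond. The step drawn here, read from left to right, is a Diels-Alder reaction. The saddle point is endo and s-cis, the oxygen of the carbonyl group on C6 standing on the same side of its bond to C6 as the double bond C6-C5.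

This saddle point and the minima on both sides were optimised at B3LYP-D3(BJ)/def2-SVP, and every other level here is a single point on those geometries. Three things are open. How high is the barrier at the level of the geometries? What does the dispersion term contribute to it? What does each further level give for the same step?

Now the energies. Here the level is B3LYP-D3(BJ)/def2-SVP in the gas phase, energies are told in electronic energy and a barrier is measured from the separated molecules, save where something else is named. The step faces a barrier that comes to 8.4 kcal/mol above the separated molecules, in electronic energy at B3LYP-D3(BJ)/def2-SVP in the gas phase. Across the whole step the calculation finds a reaction energy of -47.2 kcal/mol between the separate, relaxed molecules of the two sides, in electronic energy at B3LYP-D3(BJ)/def2-SVP in the gas phase.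

Next the step has a barrier that comes to 18.6 kcal/mol above the separated molecules, in electronic energy at B3LYP/def2-SVP//B3LYP-D3(BJ)/def2-SVP in the gas phase. Beside it stands a reaction energy of -39.9 kcal/mol between the separate, relaxed molecules of the two sides, in electronic energy at B3LYP/def2-SVP//B3LYP-D3(BJ)/def2-SVP in the gas phase. At B3LYP-D3(BJ)/def2-SVP, in electronic energy, the D3(BJ) dispersion term lowers the barrier, counted from the separated molecules, by 10.2 kcal/mol.

Another functional comes next, with two basis sets in turn: the first yields a barrier that comes to 11.3 kcal/mol above the separated molecules, in electronic energy at M06-2X/6-31G(d)//B3LYP-D3(BJ)/def2-SVP in the gas phase, and the whole step comes out with a reaction energy of -52.9 kcal/mol between the separate, relaxed molecules of the two sides, in electronic energy at M06-2X/6-31G(d)//B3LYP-D3(BJ)/def2-SVP in the gas phase. From B3LYP-D3(BJ)/def2-SVP to M06-2X/6-31G(d)//B3LYP-D3(BJ)/def2-SVP the barrier, counted from the separated molecules, rises by 2.9 kcal/mol; both barriers are in electronic energy in the gas phase. The second yields a barrier that comes to 13.0 kcal/mol above the separated molecules, in electronic energy at M06-2X/6-311+G(d,p)//B3LYP-D3(BJ)/def2-SVP in the gas phase, and the whole step comes out with a reaction energy of -48.4 kcal/mol between the separate, relaxed molecules of the two sides, in electronic energy at M06-2X/6-311+G(d,p)//B3LYP-D3(BJ)/def2-SVP in the gas phase. From B3LYP-D3(BJ)/def2-SVP to M06-2X/6-311+G(d,p)//B3LYP-D3(BJ)/def2-SVP the barrier, counted from the separated molecules, rises by 4.6 kcal/mol; both barriers are in electronic energy in the gas phase.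

One level remains: the calculation there arrives at a barrier that comes to 15.5 kcal/mol above the separated molecules, in electronic energy at ωB97X-D/def2-TZVP//B3LYP-D3(BJ)/def2-SVP in the gas phase, and for the whole step at a reaction energy of -48.8 kcal/mol between the separate, relaxed molecules of the two sides, in electronic energy at ωB97X-D/def2-TZVP//B3LYP-D3(BJ)/def2-SVP in the gas phase. From B3LYP-D3(BJ)/def2-SVP to ωB97X-D/def2-TZVP//B3LYP-D3(BJ)/def2-SVP the barrier, counted from the separated molecules, rises by 7.1 kcal/mol; both barriers are in electronic energy in the gas phase.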